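The forecaster could see the drawn structures and the bonds that change. It could see no number of the calculation, neither a length nor an energy.

The step as drawn is `CO/[CH:8]=[CH:1]/[CH:5]=[CH2:6].C[C:7](C=O)=[CH2:2]>>CO[C@H:8]1[CH:1]=[CH:5][CH2:6][C@:7](C)(C=O)[CH2:2]1`. The step drawn here, read from left to right, is a Diels-Alder reaction. Partner A is `[CH2:6]=[CH:5]/[CH:1]=[CH:8]/OC`, which bears C1, C5, C6 and C8, and partner B is `[CH2:2]=[C:7](C)C=O`, which bears C2 and C7.

What can be read off the drawing? A methoxy group sits on C8, and C7 carries a methyl group and a formyl group. C6-C7 and C8-C2 form, and these two new bonds close a six-membered ring. C5-C1 rises to a double bond, while C6-C5, C1-C8 and C7-C2 each drop to a single bond.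

What should the two forming bonds look like at the saddle point? The forecaster reasoned that the methoxy group would push electron density into partner A, but mistook C8 for its most nucleophilic carbon, which is in fact the far end of the diene, C6. It reasoned that the formyl group would pull density out of the double bond of partner B and make C2 the most electrophilic site. The bond between the two ends that it took to be complementary, C8-C2, should therefore be the more advanced one and should be short at the saddle point. C6-C7 was expected to trail it, because that bond would join what the forecaster took for the less polarised end of partner A to a carbon bearing both the methyl group and the formyl group. The methyl group on C7 was also expected to stretch the forming bond at that end.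

How high should the climb be? The forecaster reasoned, from the same mistaken premise about C8, that the supposedly complementary pairing of the two ends would lower the barrier against an unactivated pair. It expected the building of a fully substituted centre at C7 to cost a little. The forecaster concluded with one figure for the barrier above the separated molecules.

Where on the path should the saddle point lie? The forecaster reasoned that a strongly downhill reaction, with one bond barely begun at the saddle point, would place that point on the early side.

What do the forming bonds measure? The optimised saddle point has a C8-C2 distance of 2.09 Å at the transition state. The forecast of 2.05 Å for C8-C2 came out 0.04 Å too short, which counts as a hit. The second forming bond stands at a C6-C7 distance of 2.42 Å. The forecast of 2.55 Å for C6-C7 came out 0.13 Å too long, which counts as a hit. For scale, the finished ring has a C6-C7 distance of 1.54 Å at the product end of the path and a C8-C2 distance of 1.54 Å.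

Bond orders are Wiberg bond orders in the IAO basis and charges are IAO charges, at B3LYP-D3(BJ)/def2-SVP. How far, then, have the bonds come at the saddle point? The computed structure carries a C8-C2 bond order of 0.44 at the transition state and a C6-C7 bond order of 0.27. Inside the old chain of partner A stand a C5-C1 bond order of 1.41, a C6-C5 bond order of 1.51 and a C1-C8 bond order of 1.34. Partner B keeps a C7-C2 bond order of 1.40 at that point. C8-C2 has made 44% of its change in bond order, and C6-C7 has made 28% of its change in bond order. The two forming bonds have made 36% of their change in bond order on average. The blind forecast that the transition state would be early holds: the saddle point is early.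

Which way has charge moved by then? Partner A has given up 0.13 e of charge at the transition state, and partner B has taken up 0.13 e of charge at the transition state. Among the orbitals of the two partners, the calculation places the HOMO of partner A at -5.7 eV at B3LYP-D3(BJ)/def2-SVP and the LUMO of partner B at -1.9 eV at B3LYP-D3(BJ)/def2-SVP. The gap from the HOMO of partner A to the LUMO of partner B at B3LYP-D3(BJ)/def2-SVP, 3.8 eV, is smaller than the gap from the HOMO of partner B to the LUMO of partner A at B3LYP-D3(BJ)/def2-SVP, 6.5 eV.

What does it cost to reach this structure, and what does the whole step release? The level is ωB97M-V/def2-TZVP//B3LYP-D3(BJ)/def2-SVP in the gas phase, the energies are given in electronic energy and a barrier is counted from the separated molecules, unless something else is named. The overall step carries a reaction energy that comes to -38.1 kcal/mol in electronic energy between the separate, relaxed molecules of the two sides at ωB97M-V/def2-TZVP//B3LYP-D3(BJ)/def2-SVP in the gas phase. On the cost of shape, the electronic distortion energy of partner B at B3LYP-D3(BJ)/def2-SVP in the gas phase, 14.2 kcal/mol, is smaller than that of partner A, 22.5 kcal/mol. The 22.5 kcal/mol of electronic energy to distort partner A, the 14.2 kcal/mol of electronic energy to distort partner B and the electronic interaction energy of -21.6 kcal/mol between them add up to the barrier of 15.1 kcal/mol in electronic energy above the separated molecules at B3LYP-D3(BJ)/def2-SVP in the gas phase.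

Does a surrounding medium change the count? At B3LYP-D3(BJ)/def2-SVP, in electronic energy, the SMD (solvation model based on density) continuum model of toluene in place of the gas phase moves the barrier, counted from the separated molecules, by 0.3 kcal/mol: the two values count as about the same. At B3LYP-D3(BJ)/def2-SVP, in electronic energy, the SMD (solvation model based on density) continuum model of acetonitrile in place of the gas phase moves the barrier, counted from the separated molecules, by 0.4 kcal/mol: the two values count as about the same.

How high, finally, is the barrier across the methods? One set of structures, the saddle point and the minima on both sides as optimised at B3LYP-D3(BJ)/def2-SVP, gives a barrier in electronic energy above the separated molecules in the gas phase of 15.1 kcal/mol at B3LYP-D3(BJ)/def2-SVP, 18.9 kcal/mol at B3LYP-D3(BJ)/def2-TZVP, 13.2 kcal/mol at PBE0-D3(BJ)/def2-SVP, 19.1 kcal/mol at ωB97X-D/def2-SVP and 21.7 kcal/mol at ωB97M-V/def2-TZVP. The blind forecast of 20.0 kcal/mol for the barrier in electronic energy above the separated molecules at ωB97M-V/def2-TZVP//B3LYP-D3(BJ)/def2-SVP in the gas phase came out 1.7 kcal/mol too low, which counts as a hit.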